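Let us put both molecules on the board and read them as drawn: the azide `O=[N+]([O-])c1cccc([N:4]=[N+:2]=[N-:5])c1` and the alkene `N#CC[CH:3]=[CH2:8]`. On the azide we see a chain of three nitrogens. N4 carries the nitrophenyl ring, N2 sits in the middle with its formal positive charge, and N5 at the other end carries no group and bears the formal negative charge. On the alkene the double bond joins C3 and C8. C3 carries the cyanomethyl group, a methylene bearing the cyano group, while C8 is a bare methylene end.

The ends of the chain can meet the ends of the double bond in two ways, and we should name both. The first is the path we call substituted carbon at terminal nitrogen: `O=[N+]([O-])c1cccc([N:4]=[N+:2]=[N-:5])c1.N#CC[CH:3]=[CH2:8]>>N#CC[C@@H:3]1[N:5]=[N:2][N:4](c2cccc([N+](=O)[O-])c2)[CH2:8]1`. Here N4-C8 forms and N5-C3 forms. The second is the path we call substituted carbon at substituted nitrogen: `O=[N+]([O-])c1cccc([N:4]=[N+:2]=[N-:5])c1.N#CC[CH:3]=[CH2:8]>>N#CC[C@H:3]1[N:4](c2cccc([N+](=O)[O-])c2)[N:2]=[N:5][CH2:8]1`. Here N4-C3 forms and N5-C8 forms. On each path C8-C3 drops to a single bond and N4-N2 drops to a single bond. Each drawing closes a ring of five atoms, holding C3, C8 and the three nitrogens.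

What would one expect from the structures alone? The forecaster reasoned that the two outcomes would lie close, with two small effects to decide between them. The forecaster argued that on the second path the cyanomethyl group would sit next to the aryl ring as C3 reached N4. The forecaster reasoned that orbital coefficients should pair N4 with C8 and N5 with C3. With the cyano group one saturated carbon away from the double bond, that electronic bias should be small. The forecaster judged that the contact between substituent and ring would carry the preference. The forecaster expected that the substituted carbon at terminal nitrogen path would have the lower barrier.

What follows is electronic energy at ωB97M-V/def2-TZVP on geometries from B3LYP-D3(BJ)/def2-SVP in the gas phase, with each barrier counted from the separated molecules, wherever nothing else is named. On the two barriers, the blind forecast that the substituted carbon at terminal nitrogen path would have the lower barrier does not hold: the barrier in electronic energy above the separated molecules at ωB97M-V/def2-TZVP//B3LYP-D3(BJ)/def2-SVP in the gas phase on the substituted carbon at terminal nitrogen path, 17.4 kcal/mol, and that on the substituted carbon at substituted nitrogen path, 17.7 kcal/mol, are about the same.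

Now we follow each path to its saddle point, where the reacting atoms form a ring of five atoms. Bond orders are Wiberg bond orders in the IAO basis, at B3LYP-D3(BJ)/def2-SVP. On the first path the optimised structure has 2.13 Å for N4-C8 and 2.13 Å for N5-C3 at the transition state of the substituted carbon at terminal nitrogen path. N4-C8 stands at 35% of its change in bond order, and N5-C3 stands at 37% of its change in bond order. Turning to the second path, N5-C8 at the transition state of the substituted carbon at substituted nitrogen path, 2.07 Å, is shorter than N4-C3, 2.18 Å. N4-C3 stands at 32% of its change in bond order at the transition state of the substituted carbon at substituted nitrogen path, and N5-C8 stands at 41% of its change in bond order. Setting the two side by side, the transition state is early in both paths.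

Back at the heights of the two saddle points, the barrier in electronic energy above the separated molecules at ωB97M-V/def2-TZVP//B3LYP-D3(BJ)/def2-SVP in the gas phase of the substituted carbon at substituted nitrogen path and that of the substituted carbon at terminal nitrogen path lie 0.3 kcal/mol apart, which counts as about the same. The substituted carbon at terminal nitrogen path and the substituted carbon at substituted nitrogen path lie too close to name a winner. For a second look at the same two saddle points, the barrier in electronic energy above the separated molecules at B3LYP-D3(BJ)/def2-SVP in the gas phase on the substituted carbon at terminal nitrogen path, 11.3 kcal/mol, and that on the substituted carbon at substituted nitrogen path, 11.3 kcal/mol, are about the same. Finally we come to the two rings we drew at the start, where the reaction energy in electronic energy between the separate, relaxed molecules of the two sides at ωB97M-V/def2-TZVP//B3LYP-D3(BJ)/def2-SVP in the gas phase on the substituted carbon at terminal nitrogen path, -32.0 kcal/mol, and that on the substituted carbon at substituted nitrogen path, -31.1 kcal/mol, are about the same.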